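The forecaster could see the two structures and the bonds that change. Every number of the calculation stayed hidden from it. The step as drawn runs `O=c1o[cH:2][cH:1][c:4](C(F)(F)F)[cH:8]1.FC(F)(F)[C:5]#[CH:7]>>O=C1O[C@H:2]2[CH:1]=[C:4](C(F)(F)F)[C@@H:8]1[CH:7]=[C:5]2C(F)(F)F`. As drawn, from left to right, this step is a Diels-Alder reaction of a 2-pyrone with an alkyne. Partner A is `O=c1[cH:8][c:4](C(F)(F)F)[cH:1][cH:2]o1`, which bears C1, C2, C4 and C8, and partner B is `[CH:7]#[C:5]C(F)(F)F`, which bears C5 and C7.

On the drawing, partner A is a six-membered ring holding one oxygen. C2 sits beside that ring oxygen, C8 sits beside the carbonyl carbon, and C4 carries a trifluoromethyl group. In partner B, C5 carries the other trifluoromethyl group and C7 is the end of the alkyne with a hydrogen on it. Two bonds form, C8-C7 and C2-C5. In the product the ester link stays in place as a bridge between C2 and C8, and double bonds join C1 to C4 and C5 to C7.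

The forecaster reasoned that both partners were electron-poor, with no donor on either side. It expected only a mediocre frontier-orbital pairing, and it expected the barrier to sit well above that of a good one. The two new bonds should differ, the forecaster argued. It mistook C2 for the more electron-rich end of the diene, which in this pyrone is C8, and it took C5 for the more electrophilic alkyne carbon, though that is probably C7. On the forecaster's premises, C2 and C5 should bond first, so C2-C5 should be the shorter distance at the transition state, and C8-C7 should lag and stand longer. It expected the difference to be moderate since neither partner carried a strongly polarising substituent. The forecaster pictured long forming bonds, a slightly bent alkyne and a ring beginning to pucker. It concluded that the transition state would be early.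

How high is the climb? Unless something else is named, an energy here is an enthalpy at ωB97M-V/def2-TZVP on geometries from B3LYP-D3(BJ)/def2-SVP in the gas phase, and a barrier is counted from the separated molecules. Start with the frontier orbitals. The gap from the HOMO of partner B to the LUMO of partner A at B3LYP-D3(BJ)/def2-SVP, 6.4 eV, is smaller than the gap from the HOMO of partner A to the LUMO of partner B at B3LYP-D3(BJ)/def2-SVP, 6.9 eV.

What does it cost to bend the two molecules into their shape at the saddle point, and what comes back once they interact? The 17.6 kcal/mol of electronic energy to distort partner A, the 12.2 kcal/mol of electronic energy to distort partner B and the electronic interaction energy of -15.6 kcal/mol between them add up to the barrier of 14.2 kcal/mol in electronic energy above the separated molecules at B3LYP-D3(BJ)/def2-SVP in the gas phase. Split by partner, the electronic distortion energy of partner A at B3LYP-D3(BJ)/def2-SVP in the gas phase, 17.6 kcal/mol, is larger than that of partner B, 12.2 kcal/mol. For the enthalpy the calculation arrives at a barrier of 18.9 kcal/mol in enthalpy above the separated molecules at ωB97M-V/def2-TZVP//B3LYP-D3(BJ)/def2-SVP in the gas phase. The blind forecast of 27.0 kcal/mol for the barrier in enthalpy above the separated molecules at ωB97M-V/def2-TZVP//B3LYP-D3(BJ)/def2-SVP in the gas phase lies 8.1 kcal/mol over the calculated value. From reactants to product the calculation has a reaction energy in enthalpy between the separate, relaxed molecules of the two sides at ωB97M-V/def2-TZVP//B3LYP-D3(BJ)/def2-SVP in the gas phase that comes to -43.9 kcal/mol.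

Now the two new bonds. The optimised saddle point has C2-C5 at 2.25 Å at the transition state, and the forecast of 2.15 Å for C2-C5 is 0.10 Å shorter than the calculated value and counts as a hit. The same structure has C8-C7 at 2.25 Å. The forecast of 2.45 Å for C8-C7 is 0.20 Å longer than the calculated value. In the product both bonds are complete, with C8-C7 at 1.52 Å at the product end of the path and C2-C5 at 1.52 Å.

How far has the bonding come at the saddle point? By bond order is meant the Wiberg bond order in the IAO basis, by charge the IAO charge, at B3LYP-D3(BJ)/def2-SVP. The new bonds show a bond order of 0.32 for C8-C7 at the transition state and a bond order of 0.30 for C2-C5. Around the ring the same structure has a bond order of 1.41 for C4-C1, a bond order of 1.38 for C8-C4 and a bond order of 1.38 for C1-C2. Between the alkyne carbons stands a bond order of 2.47 for C7-C5. On average the two forming bonds stand at 31% of their change in bond order, and along the path C8-C7 and C2-C5 change together. The guess that C2-C5 would form first and be the shorter distance at the transition state does not hold. As for the look of the transition state, the blind forecast that the transition state would be early holds: the saddle point is early.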